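The bonds to make and break come straight from `C[C:9]#[N+:8][N-:2]/[C:6](C)=[N:7]/c1cccnc1>>C[c:9]1[n:8][n:2][c:6](C)[n:7]1-c1cccnc1`: C9-N7 forms, and none breaks. As drawn, from left to right, this step is a ring closure of an N-imidoyl nitrile imine to a 4H-1,2,4-triazole. The reactant is an open chain. C9 carries a methyl group and a triple bond to N8, which bears the formal positive charge. N8 is joined to N2, which bears the formal negative charge, and N2 has a single bond to C6. C6 carries the second methyl group and a double bond to N7. N7 carries a pyridine ring, attached through the ring carbon meta to the pyridine nitrogen. The new bond joins C9, the carbon of the nitrile imine, to N7, the nitrogen at the other end of the chain. The product is a five-membered ring of C9, N8, N2, C6 and N7, and it has no formal charges. In a Kekulé drawing of it, N2-C6 rises to a double bond and C6-N7 drops to a single bond. C9-N8, drawn triple on the left, is drawn double on the right. Nothing was optimised in a solvent model: the gas-phase geometries are kept, and the energy in such a model is computed on them as they are; a barrier is counted from the reactant at its lowest located minimum; all barriers rest on electronic energies from B3LYP-D3(BJ)/def2-SVP. From the gas phase to a conductor-like polarizable continuum model of toluene this step's barrier goes from 5.3 kcal/mol to 5.8 kcal/mol, a shift of +0.5 kcal/mol with the change of medium. Among the steps counted for the class, 44 in all, the shifts centre on a median of +0.5 kcal/mol, with eight of ten inside +0.2 kcal/mol to +0.8 kcal/mol; this step belongs to those counted and lies within that span. Should a further step of the class come up, its barrier in the gas phase plus 0.5 kcal/mol stands for the one in the conductor-like model of toluene; the margin that goes with the estimate is 0.3 kcal/mol, the span's greatest distance from the median; the margin is as wide as the shift scatters in the class and says nothing of a model's accuracy; at 0.3 kcal/mol the margin is over half of the median's 0.5 kcal/mol: the rule says which way the barrier shifts rather than how far. For the step at hand, 5.3 kcal/mol plus 0.5 kcal/mol gives 5.8 kcal/mol, the very value computed in the conductor-like model of toluene, to the tenth; the barrier in the gas phase, left as it is, lies 0.5 kcal/mol from the value computed in the conductor-like model of toluene.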